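In `CO[c:10]1[cH:5][cH:2][cH:4]c(=O)[o:1]1.CC(=O)[C:8]#[CH:9]>>CO[C@@:10]12[CH:5]=[CH:2][C@@H:4](C(=O)[O:1]1)[CH:9]=[C:8]2C(C)=O`, two bonds have to be made, C4-C9 and C10-C8, and the drawing has none to break. As drawn, from left to right, this step is a Diels-Alder reaction of a 2-pyrone with an alkyne.

The left side holds two molecules. The pyrone `CO[c:10]1[cH:5][cH:2][cH:4]c(=O)[o:1]1` is a six-membered ring of five carbons and O1. C10 stands next to O1 and carries a methoxy group, while the carbonyl carbon, which has no label, links O1 to C4. C5, C2 and C4 each bear one hydrogen. The alkyne `CC(=O)[C:8]#[CH:9]` has a hydrogen on C9 and an acetyl group on C8. The right side holds one molecule, `CO[C@@:10]12[CH:5]=[CH:2][C@@H:4](C(=O)[O:1]1)[CH:9]=[C:8]2C(C)=O`, a bridged bicycle with C10 and C4 as its bridgeheads. Three bridges of two atoms each join these bridgeheads: C5 with C2, C8 with C9, and O1 with the carbonyl carbon. The new bond C4-C9 links the ring carbon bearing a hydrogen to the alkyne carbon bearing a hydrogen, and the new bond C10-C8 links the carbon carrying the methoxy group to the carbon carrying the acetyl group. C2-C5 rises to a double bond. C4-C2 and C5-C10 each drop to a single bond. The triple bond C9-C8 becomes a double bond.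

The geometries come from B3LYP-D3(BJ)/def2-SVP and stay the same at both levels; a reaction energy is the difference between the separate, relaxed molecules of the two sides; all energies are electronic energies in the gas phase. This step's reaction energy is -32.0 kcal/mol at M06-2X/def2-TZVP and -36.7 kcal/mol at ωB97M-V/def2-TZVP; the shift is -4.7 kcal/mol. Among the 389 steps counted for this class, the median shift is -4.9 kcal/mol and eight of ten fall between -5.9 kcal/mol and -4.3 kcal/mol; this step, one of those counted, lies inside that span. As to a further step of the class, the reaction energy at ωB97M-V/def2-TZVP is estimated as the one at M06-2X/def2-TZVP less 4.9 kcal/mol, allowing 1.0 kcal/mol, as far as that span reaches from the median; such a margin covers the move from one level to the other and says nothing of the error left at the second. This step by the rule: -32.0 kcal/mol less 4.9 kcal/mol comes to -36.9 kcal/mol; at ωB97M-V/def2-TZVP the calculation gives -36.7 kcal/mol, 0.2 kcal/mol away, inside the margin.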